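The bonds that have to break in `C[Si](C)(C)c1ccc(-[c:9]2[n:3][s:7][c:2](=O)[o:5]2)s1>>C[Si](C)(C)c1ccc([C:9]#[N+:3][S-:7])s1.O=[C:2]=[O:5]` are C9-O5 and S7-C2, and no pair of atoms that stands apart on the left is joined on the right. The step drawn here, read from left to right, is a loss of carbon dioxide from a 1,3,4-oxathiazol-2-one to a nitrile sulfide.

The reactant `C[Si](C)(C)c1ccc(-[c:9]2[n:3][s:7][c:2](=O)[o:5]2)s1` is one molecule with two rings, a thiophene and a five-membered heterocycle. The heterocycle runs C9, N3, S7, C2, O5 and back to C9. C9 is the ring carbon that carries the thiophene, attached through a thiophene carbon next to the thiophene sulfur. The other carbon next to that sulfur bears a trimethylsilyl group. C2 is the carbonyl carbon of the heterocycle, and its carbonyl oxygen has no label. Cutting C9-O5 and S7-C2 opens the heterocycle at two points and leaves two fragments. The fragment with C2 and O5 is carbon dioxide, `O=[C:2]=[O:5]`. There C2-O5 rises to a double bond, a partner to the carbonyl bond already drawn on C2. The fragment with C9, N3 and S7 is the nitrile sulfide `C[Si](C)(C)c1ccc([C:9]#[N+:3][S-:7])s1`, an open chain of three atoms on the thiophene. C9-N3 is drawn there as a triple bond. N3 carries a formal positive charge, and S7, the open end of the chain, carries a formal negative charge. The reactant has no formal charges on these atoms.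

Energies, geometries and harmonic frequencies alike come from B3LYP-D3(BJ)/def2-SVP, gas phase; the class is one in which one molecule becomes two; both reaction energies are taken between the separate, relaxed molecules of the two sides, the reactant side's energy being taken off the product side's; 298.15 K, every species an ideal gas at 1 atm. In electronic energy the reaction energy is 13.0 kcal/mol, in free energy -0.8 kcal/mol: this step's correction comes to -13.8 kcal/mol. One molecule ends as two, so vibration has turned into free motion: the entropy term alone comes to -12.5 kcal/mol; beside the entropy term stands -1.3 kcal/mol of zero-point energy and thermal enthalpy. Leaving the class aside and counting all 8,144 computed steps in which one molecule becomes two, none larger than 24 non-hydrogen atoms, the corrections centre on a median of -15.1 kcal/mol, with four in five between -17.1 kcal/mol and -13.3 kcal/mol; for a step whose class is not counted, that gives: electronic reaction energy less 15.1 kcal/mol, margin 2.0 kcal/mol. That margin comes from the steps counted, most of which lose a small molecule, and does not hold for every class: many steps that split a molecule take off about 18 kcal/mol. For the 261 steps counted in this class alone the correction has a median of -14.0 kcal/mol and spans -14.4 kcal/mol to -13.8 kcal/mol in four cases of five; the step told here stands at the upper end of that range. To estimate the reaction energy in free energy of a further step of this class, take 14.0 kcal/mol off its electronic reaction energy and allow 0.4 kcal/mol (how far that range reaches from its median); such a margin covers the correction alone and says nothing of how accurate either reaction energy is. The coarser rule, worked on this step, gives -2.1 kcal/mol where the calculation has -0.8 kcal/mol: 1.3 kcal/mol apart, inside the coarser rule's margin of 2.0 kcal/mol. With the class known, 13.0 kcal/mol less 14.0 kcal/mol comes to -1.0 kcal/mol, which leaves 0.2 kcal/mol to the computed -0.8 kcal/mol, inside the class's margin of 0.4 kcal/mol; here the class's rule comes nearer. On the same geometries ωB97M-V/def2-TZVP gives this step an electronic reaction energy of +21.7 kcal/mol. In free energy that makes +7.9 kcal/mol, so the sign there depends on the level.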